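The forecaster could see only the two drawn molecules, the list of bonds that change, and the method to be used; it saw no number from the calculation. The reaction as drawn is `C[C:1](C)=[NH:8].C1[C:9](=[NH:7])[CH2:2]1>>C[C:1](C)([NH2:8])[CH2:2]C[C:9]#[N:7]`, and partner A is `[NH:7]=[C:9]1C[CH2:2]1`, which bears C2, H7, N7 and C9, and partner B is `C[C:1](C)=[NH:8]`, which bears C1 and N8. Reading the structures, C1-C2 forms and N8-H7 forms, while C2-C9 breaks and N7-H7 breaks. The three-membered ring opens, the hydrogen H7 passes from one nitrogen to the other, and the product is the open-chain amino nitrile `CC(C)(N)CCC#N`. The six reacting atoms make up a ring at the transition state.

The forecaster pictured the step as an ene-type group transfer. It reasoned that the ring bond stands in for the alkene and that the open-chain imine does the job of the enophile. The forecaster judged this imine to be a weak enophile, and it thought that the two methyl groups on the imine carbon would make that carbon a poorer electrophile. It reasoned that breaking a single bond should cost more on the way up than breaking a pi bond would. From this the forecaster concluded that the barrier would lie above that of an ordinary ene reaction yet would still be passable. For the geometry, the forecaster assumed that the ring bond under attack would be clearly stretched at the saddle point. It expected the hydrogen to lie near the midpoint between the two nitrogens, somewhat closer to the one it leaves. The forecaster thought that bond making and bond breaking would both be about midway, so it expected a central transition state.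

Now to the saddle point itself. The calculation gives 2.58 Å for C1-C2 and 1.17 Å for N8-H7 and 1.81 Å for C2-C9 and 1.41 Å for N7-H7 at the transition state. The hydrogen lies closer to the nitrogen it joins, so the guess that it would be closer to the one it leaves did not hold. The motion across the top is characterised by a single imaginary frequency of 835i cm-1, and of the stretching of the four forming and breaking bonds in the imaginary mode, N7-H7 makes up 57%. To judge how far each bond has come, a convention is needed: bond orders are Wiberg bond orders in the IAO basis and charges are IAO charges, at B3LYP-D3(BJ)/def2-SVP. By that count, N8-H7 stands at 59% of its change in bond order at the transition state, and C2-C9 stands at 45% of its change in bond order. For the carbon-carbon bond between the two molecules, C1-C2 stands at 23% of its change in bond order. Over the whole set, the four forming and breaking bonds have made 47% of their change in bond order on average.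

The height of the climb needs its convention too: the level is ωB97M-V/def2-TZVP//B3LYP-D3(BJ)/def2-SVP in the gas phase and the energies are given in electronic energy, unless something else is named; a barrier is counted from the separated molecules. The calculation gives a 32.0 kcal/mol barrier in electronic energy above the separated molecules at ωB97M-V/def2-TZVP//B3LYP-D3(BJ)/def2-SVP in the gas phase.

That leaves the verdicts, item by item. On the barrier: the blind forecast of 32.0 kcal/mol for the barrier in electronic energy above the separated molecules at ωB97M-V/def2-TZVP//B3LYP-D3(BJ)/def2-SVP in the gas phase came out exactly right, which counts as a hit. On the position of the saddle point: the blind forecast that the transition state would be central holds: the transition state is central. On the bond to the arriving hydrogen: the blind forecast of 1.30 Å for N8-H7 at the transition state came out 0.13 Å too long, which counts as a hit. On the opening ring bond: the forecast of 2.05 Å for C2-C9 came out 0.24 Å too long.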